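`C[C:6]1=[CH:7]C[CH:9]=[CH:2]1.FC(F)C[CH:1]=[O:5]`

The five-membered ring carries a methyl group on C6, and C7 is the ring carbon right next to it. A methylene group links C7 to C9, and C9 is bonded to C2, which closes back to C6. The aldehyde carbon C1 bears a methylene group and then a difluoromethyl group. The reaction as drawn is `C[C:6]1=[CH:7]C[CH:9]=[CH:2]1.FC(F)C[CH:1]=[O:5]>>C[C:6]1=[CH:2][C@H:9]2C[C@@H:7]1[C@@H:1](CC(F)F)[O:5]2`.

The step drawn here, read from left to right, is a hetero-Diels-Alder reaction of a diene with a heterodienophile.

C7-C1 and C9-O5 form. C6-C2 rises to a double bond. C7-C6 and C2-C9 each drop to a single bond, and C1-O5 drops to a single bond too. The reacting atoms form a ring of six atoms in an endo transition state.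

The forecaster reasoned that the ring would lock the diene in its reactive shape at no conformational cost. The forecaster judged the aldehyde a poor two-atom partner. It reasoned that the difluoromethyl group, one carbon off the carbonyl, would lower the acceptor level only through induction. The forecaster concluded that the difficulty would lie with the aldehyde. For the reaction energy, the forecaster reasoned that a carbon-oxygen sigma bond would replace a strong carbonyl pi bond. It thought the bicyclic product would give back part of that gain. It expected a step that would run downhill, though by less than an all-carbon cycloaddition would.

Now for the energies. The level is ωB97M-V/def2-TZVP//B3LYP-D3(BJ)/def2-SVP in the gas phase, the energies are given in electronic energy and a barrier is counted from the separated molecules, unless something else is named. The calculation puts the saddle point at a barrier of 16.5 kcal/mol above the separated molecules, in electronic energy at ωB97M-V/def2-TZVP//B3LYP-D3(BJ)/def2-SVP in the gas phase. As to the height of the climb, the blind forecast of 27.0 kcal/mol for the barrier in electronic energy above the separated molecules at ωB97M-V/def2-TZVP//B3LYP-D3(BJ)/def2-SVP in the gas phase turned out 10.5 kcal/mol too high.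

Next on the ladder comes a barrier of 18.8 kcal/mol above the separated molecules, in electronic energy with zero-point energy at ωB97M-V/def2-TZVP//B3LYP-D3(BJ)/def2-SVP in the gas phase. After that stands a barrier of 18.0 kcal/mol above the separated molecules, in enthalpy at ωB97M-V/def2-TZVP//B3LYP-D3(BJ)/def2-SVP in the gas phase. The free energy brings a barrier of 31.8 kcal/mol above the separated molecules, in free energy (harmonic, 1 atm) at ωB97M-V/def2-TZVP//B3LYP-D3(BJ)/def2-SVP in the gas phase. The treatment of low modes after Grimme places each vibration's entropy between that of a harmonic oscillator and that of a free rotor, the softer the vibration the closer to the rotor, while zero-point energy and enthalpy stay harmonic. With that treatment the climb comes to a barrier of 32.6 kcal/mol above the separated molecules, in free energy (low modes after Grimme, 1 atm) at ωB97M-V/def2-TZVP//B3LYP-D3(BJ)/def2-SVP in the gas phase. Changing the standard state brings a barrier of 29.9 kcal/mol above the separated molecules, in free energy (harmonic, 1 M) at ωB97M-V/def2-TZVP//B3LYP-D3(BJ)/def2-SVP in the gas phase. The low-mode version of that is a barrier of 30.7 kcal/mol above the separated molecules, in free energy (low modes after Grimme, 1 M) at ωB97M-V/def2-TZVP//B3LYP-D3(BJ)/def2-SVP in the gas phase.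

So far every barrier has stood on the separated molecules. The two partners also form a complex, and the minimum at the reactant end of the path is a second zero. Counted from there, the calculation has a barrier of 22.5 kcal/mol above the complex of the two partners, in electronic energy at ωB97M-V/def2-TZVP//B3LYP-D3(BJ)/def2-SVP in the gas phase. The free-energy count from that minimum is a barrier of 26.7 kcal/mol above the complex of the two partners, in free energy (harmonic, 1 atm) at ωB97M-V/def2-TZVP//B3LYP-D3(BJ)/def2-SVP in the gas phase. The low-mode treatment makes it a barrier of 25.6 kcal/mol above the complex of the two partners, in free energy (low modes after Grimme, 1 atm) at ωB97M-V/def2-TZVP//B3LYP-D3(BJ)/def2-SVP in the gas phase.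

Now the distance between the two zeros. Counted from the complex of the two partners the barrier in electronic energy at B3LYP-D3(BJ)/def2-SVP in the gas phase is 7.8 kcal/mol higher than counted from the separated molecules. One caution: in a basis of this size each partner borrows the other's basis functions once the two are close, which lowers the complex and the transition state by a few kcal/mol against the separated molecules (basis-set superposition).

Where does the step lead? The path ends with a reaction energy that comes to -9.7 kcal/mol between the minima at the two ends of the path, in electronic energy at ωB97M-V/def2-TZVP//B3LYP-D3(BJ)/def2-SVP in the gas phase. The same two minima show a reaction energy that comes to -5.9 kcal/mol between the minima at the two ends of the path, in electronic energy at B3LYP-D3(BJ)/def2-SVP in the gas phase. The separate molecules give a reaction energy that comes to -14.8 kcal/mol between the separate, relaxed molecules of the two sides, in electronic energy at ωB97M-V/def2-TZVP//B3LYP-D3(BJ)/def2-SVP in the gas phase. The blind forecast of -13.0 kcal/mol for the reaction energy in electronic energy between the separate, relaxed molecules of the two sides at ωB97M-V/def2-TZVP//B3LYP-D3(BJ)/def2-SVP in the gas phase turned out 1.8 kcal/mol too high, which counts as a hit.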